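Every bond in this molecule survives the step, and the start and the end carry one and the same drawing.

`c1c(C)c[c:4]([c:7]([c:1]1[O:6]C)-[c:9]1[c:3]2[cH:5]cccc2c(c(C)[n:2]1)NCCC)[CH3:8]`

The moving part is the bond C7-C9, which joins a benzene ring, through C7, to an isoquinoline ring system, through C9. The origin of both energies and geometries is a neural network potential, OrbMol v2. The ring holding N2 also carries a propylamino group and a methyl group, and the benzene ring carries a further methyl group opposite C7. The step is a biaryl-type turn through the plane. Around C7-C9, C4 bears a methyl group, C1 bears a methoxy group, C3 belongs to a fused ring and N2 is bare. Going through the plane brings C4 past N2 and C1 past C3. A second flat form, C4 beside C3, was left out.

Working from the drawing alone, the forecaster judged the benzene ring hindered on both edges, whereas the isoquinoline offered one tight side at the peri hydrogen H5 and one open side at the nitrogen lone pair. The forecaster reasoned that the ortho clashes outweighed any gain from conjugation, which put the rings near perpendicular at the start, with the open nitrogen side allowing some tilt away from that. In the passage through the plane, the forecaster took the methyl on C4 sliding past N2 as a mild contact, perhaps even weakly attractive, though a methyl hydrogen still had to fit there. The main clash was placed between O6 and H5, but oxygen was judged smaller than a methyl group and its own methyl free to rotate away, which made this the cheaper of the planar pairings. At the top of the barrier the forecaster looked for relief through bending of the exocyclic bond, splaying of the ortho groups and buckling of the rings. The propylamino group, the methyl beside the nitrogen and the remaining methyl on the aryl ring were dismissed as remote. The barrier was pictured as one of middling height, enough for slow rotation but short of lasting stability of the two forms.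

The calculation followed the turn about C7-C9 from the starting form to the final form. Values are gas-phase electronic energy, measured from the starting minimum. The turn demands a climb of 27.2 kcal/mol to the saddle point. The path was traced from one initial conformer. The forecast of 18.0 kcal/mol for the barrier ended up 9.2 kcal/mol too low. End minus start comes to 0.0 kcal/mol, and the two count as level. The potential was fitted to ωB97M-V in def2-TZVPD. The geometry along the path comes next. At the top of the barrier the angle between the two ring planes comes to 15°; it is about 70° in the starting form and about 70° in the final form. On the twist at the start the forecaster gave 76°, which is about 6° too wide. At the top of the barrier the torsion angle C4-C7-C9-C3 comes to 162°. The contacts at the edges follow. Where C4 passes N2, H8···N2 closes to 2.37 Å at the top of the barrier. On the edge where C1 faces C3, the closest contact at the top of the barrier is O6···H5 at 1.99 Å. The readings at the moving bond itself complete the picture. The angle C1-C7-C9 reads 126° at the top of the barrier, against 120° in the starting form and 120° in the final form. In the starting form C7-C9 is 1.49 Å, at the top of the barrier 1.52 Å, in the final form 1.49 Å.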